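`[CH2:8]=[CH2:7].C=[C:3]=[N:6][C:9](=C)C`

As drawn, a terminal methylene sits on C3, and C3 stands in a cumulated chain with N6. N6 carries an isopropenyl group through C9, and C9 bears a methyl and a methylene of its own. The partner is ethylene, with the carbons C7 and C8. The step is drawn as `[CH2:8]=[CH2:7].C=[C:3]=[N:6][C:9](=C)C>>C=[C:3]([N:6]1[CH2:8][CH2:7]1)[C:9](=C)C`. Three bonds form: C3-C9, C7-N6 and C8-N6. N6-C9 breaks. N6-C3 drops to a single bond, and C7-C8 drops to a single bond. The drawn product holds a three-membered ring. N6, C7 and C8 make up that ring, and the isopropenyl group now stands on C3.

From these structures the forecaster reasoned that an unactivated alkene would have no cause to attack the nitrogen of the reactant. It reasoned that N6 would become a good partner for two new bonds only after losing its substituent. The forecaster expected C3-C9 to change ahead of C8-N6 along the path. It pictured a path in two stages through a single saddle, and it expected the closure at N6 to come in a second descent. The forecaster judged that the migration would dominate the transition state, and it expected that saddle to be central. It expected the barrier to pay for breaking a strong nitrogen-carbon bond and for building the new ring. It expected the methyl and terminal methylene groups not to help much, mistakenly taking them to be too remote, though they sit directly on the reacting carbons C9 and C3.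

In what follows, unless something else is named, an energy here is an electronic energy at B3LYP-D3(BJ)/def2-SVP in the gas phase, and a barrier is counted from the complex of the two partners. In the same account, the bond orders are of Wiberg's kind, in the IAO basis. Along the path, the bonds to look at are C3-C9 and N6-C9. 25% into the stretch of the path in which the bonds change, the electronic energy at B3LYP-D3(BJ)/def2-SVP in the gas phase stands at 53.1 kcal/mol above the complex of the two partners; C3-C9 is 1.70 Å long (bond order 0.46), C7-N6 is 2.86 Å long (0.01), C8-N6 is 2.77 Å long (0.01), N6-C9 is 1.56 Å long (0.75).

Where does the transition state lie? The transition state comes at 51% of the stretch of the path in which the bonds change. There the bonds to read are C7-N6 and C8-N6, with C3-C9 and N6-C9 beside them. 51% into the stretch of the path in which the bonds change, the electronic energy at B3LYP-D3(BJ)/def2-SVP in the gas phase stands at 63.5 kcal/mol above the complex of the two partners; C3-C9 is 1.55 Å long (bond order 0.79), C7-N6 is 2.53 Å long (0.13), C8-N6 is 2.41 Å long (0.14), N6-C9 is 1.92 Å long (0.33). Of the two new bonds at N6, C8-N6 and C7-N6 are about equally far along at the transition state.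

For this saddle the calculation gives a barrier in electronic energy above the complex of the two partners at ωB97M-V/def2-TZVP//B3LYP-D3(BJ)/def2-SVP in the gas phase that comes to 62.3 kcal/mol. Next to it stands a barrier in electronic energy above the complex of the two partners at B3LYP-D3(BJ)/def2-SVP in the gas phase that comes to 63.5 kcal/mol. The blind forecast of 42.0 kcal/mol for the barrier in electronic energy above the complex of the two partners at B3LYP-D3(BJ)/def2-SVP in the gas phase was 21.5 kcal/mol too low. As to the position of the saddle, the blind forecast that the transition state would be central holds: judged by how far the bond changes have come at the transition state, 43% on average (under 40% early, over 60% late), the transition state is central; the per cent of the stretch says where it lies on the way, which is another measure.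

Do the bonds change together or one after the other? The blind forecast that C3-C9 would change before C8-N6 along the path holds: along the path C8-N6 lags behind C3-C9. The new bonds can be timed against one another by their midpoints. C3-C9 reaches half of its change at 28% of the stretch of the path in which the bonds change, while C8-N6 reaches half of its change at 70% of that stretch. Now the shape of the path. The blind forecast that the path would run in two stages does not hold: the path runs in one stage.

The point at 51% of the stretch of the path in which the bonds change is not the path's end: its energy stands 75.5 kcal/mol above the minimum at the product end of the path. The step carries a reaction energy in electronic energy between the minima at the two ends of the path at B3LYP-D3(BJ)/def2-SVP in the gas phase that comes to -12.0 kcal/mol.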